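Start with me at the reactant end of the path, where every bond stands as drawn. Here is the step you will follow today: `c1cc(C[CH:9]=[O+:5][BH3-:4])co1>>c1cc(C[CH2:9][O:5][BH2:4])co1`. As drawn, from left to right, this step is a hydride shift from boron to carbon in the Lewis adduct of a borane and a carbonyl compound.

Take the left side atom by atom, and keep your pencil on the labels. You see a five-membered ring with one oxygen in it. A methylene group joins that ring to C9, and C9 carries one hydrogen of its own. C9 is double-bonded to O5. O5 carries a formal plus charge and is bonded to B4, which carries a formal minus charge. B4 holds three hydrogens, and one of these is named H4: that is the atom to watch.

Now read the right side the same way. The ring and the methylene group are unchanged. The former H4 stands on C9, which now has two hydrogens. O5 is bonded to C9 and to B4 by single bonds, and B4 keeps two hydrogens. The formal charges are gone from both O5 and B4. Compare the two sides and you have your list: H4-C9 forms, B4-H4 breaks, and C9-O5 drops to a single bond. B4-O5 is drawn single on both sides. Write both sides on your board, so the labels stay in front of you.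

You will want two conventions in hand for the walk from left to right. Energies are given in electronic energy at B3LYP-D3(BJ)/def2-SVP in the gas phase, unless something else is named, and a barrier is counted from the minimum at the reactant end of the path. Also, the bond orders are of Wiberg's kind, in the IAO basis.

How high is the climb that carries H4 from B4 to C9? In the calculation the climb comes out as a barrier in electronic energy above the minimum at the reactant end of the path at B3LYP-D3(BJ)/def2-SVP in the gas phase that comes to 15.4 kcal/mol. Beside it stands a barrier in electronic energy above the minimum at the reactant end of the path at ωB97M-V/def2-TZVP//B3LYP-D3(BJ)/def2-SVP in the gas phase that comes to 13.5 kcal/mol.

Where does the transition state lie? The transition state comes at 1% of the stretch of the path in which the bonds change. Turn to H4 and its two bonds there: at 1% of the stretch of the path in which the bonds change the electronic energy at B3LYP-D3(BJ)/def2-SVP in the gas phase is 15.4 kcal/mol above the minimum at the reactant end of the path, with H4-C9 at 2.11 Å (bond order 0.05), B4-H4 at 1.24 Å (0.89).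

And how far have those two bonds come at that point, counted by bond order? The two forming and breaking bonds have made 5% of their change in bond order at the transition state, on average: by that measure (under 40% early, over 60% late) it is early; where it lies on the way, in per cent of the stretch, is another measure. The path has a single stage.

What do H4-C9 and B4-H4 look like on the other side of the transition state? At 96% of the stretch of the path in which the bonds change the electronic energy at B3LYP-D3(BJ)/def2-SVP in the gas phase is 15.2 kcal/mol below the minimum at the reactant end of the path, with H4-C9 at 1.12 Å (bond order 0.87), B4-H4 at 2.00 Å (0.05).

The point at 96% of that stretch is not the path's end: its energy stands 23.3 kcal/mol above the minimum at the product end of the path. The path as a whole has a -38.5 kcal/mol reaction energy in electronic energy between the minima at the two ends of the path at B3LYP-D3(BJ)/def2-SVP in the gas phase.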